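What stood before the forecaster in this case was a drawing and a short brief: the structures, the list of bonds that change, the level and the medium. Every number of the calculation lay out of its sight. The reaction as drawn is `C[C@@H]1c2cc(O)ccc2CC[N@@H+:2]1[C@@:1](C)(Oc1ccccc1)[O-:4].c1[c:7](=[O:9])[nH:5]ccc1>>[OH:4][C@:1](Oc1ccccc1)([N:2]1CCc2ccc(cc2[C@H]1C)O)C.[OH:9][c:7]1cccc[n:5]1`.

What happens here is a proton relay by way of 2-pyridone that turns a zwitterionic tetrahedral adduct into the neutral form.

The substrate `C[C@@H]1c2cc(O)ccc2CC[N@@H+:2]1[C@:1](C)([O-:4])Oc1ccccc1` has a six-membered ring fused to a benzene ring that bears a hydroxyl group. In this substrate N2 carries H2 and a positive charge, and O4 carries a negative charge. C1 is bonded to N2 and O4 and also bears a methyl group and a phenoxy group. The pyridone `c1cc[c:7](=[O:9])[nH:5]c1` has H5 on the ring nitrogen N5, and its neighbour C7 bears the carbonyl oxygen O9. As drawn, O4-H5 and H2-O9 form, and N2-H2 and N5-H5 break.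

From such a drawing the forecaster reasoned that the separated charges of the adduct would be poorly stabilised in the gas phase. It reasoned that the alkoxide on C1 would be a far stronger base than the deprotonated ring nitrogen. It thought that the ammonium would be a strong acid toward the pyridone oxygen. The forecaster expected the transfer of H5 to O4 to come first because that transfer would neutralise the most basic site. N5-H5 should therefore carry the greater stretch of the two breaking bonds at the saddle point. The forecaster reasoned that O9 would become strongly basic only once the ring had lost H5. H2 should begin to leave N2 as charge built on the pyridone. The forecaster pictured the highest point as a fleeting ion pair of ammonium and pyridonate. The forecaster inferred the barrier from the cost of that pair.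

The source of both energies and geometries is the neural network potential OrbMol v2. Numbers mean gas-phase electronic energy, measured from the path's first minimum; in that minimum the molecules form a single complex. For this step the calculation shows a 4.3 kcal/mol barrier. The blind forecast of 3.0 kcal/mol for the barrier lay 1.3 kcal/mol too low. The start is one located arrangement of the partners, in one conformer, which need not be the lowest.

The saddle point comes next, and with it the two bonds that form to oxygen. O4-H5 in the transition structure, 1.16 Å, is shorter than H2-O9, 1.48 Å. The same two bonds appear with an O4-H5 separation of 0.99 Å at the product end and an H2-O9 distance of 0.99 Å at the product end of the path.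

The bond orders are Wiberg values, from GFN2-xTB. The two bonds to oxygen show a bond order of 0.51 for O4-H5 in the transition structure and a bond order of 0.20 for H2-O9. The two bonds to nitrogen show a bond order of 0.69 for N2-H2 and a bond order of 0.36 for N5-H5. Beyond the four bonds to hydrogen, the heavy atoms contribute a bond order of 1.15 for C1-O4 and a bond order of 1.39 for O9-C7.

The two breaking bonds remain, taken now by length. The bond on the ammonium side comes with an N2-H2 length of 1.04 Å at the path's reactant end and an N2-H2 distance of 1.10 Å in the transition structure. The guess of 1.20 Å for N2-H2 ended up 0.10 Å too long. Across the pyridone, the bond from the ring nitrogen comes with N5-H5 of length 1.05 Å at the reactant end and an N5-H5 distance of 1.34 Å in the transition structure. The guess of 1.45 Å for N5-H5 proved 0.11 Å too long. The potential imitates ωB97M-V in def2-TZVPD. A correction fitted to DFT on related steps lowered the energy of the saddle point by three tenths of a kcal/mol. The electronic energies include no zero-point energy, while a hydrogen moves in this step.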